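Look at the reaction as drawn, and start with the groups on its reacting atoms: `CC/[CH:7]=[N+:3](/C)[O-:5].COC[C:4]#[CH:8]>>CC[C@H:7]1[N:3](C)[O:5][CH:8]=[C:4]1COC`. As drawn, from left to right, this step is a 1,3-dipolar cycloaddition of a nitrone to an alkyne.

What sits on the nitrone carbon? C7 carries an ethyl group and one hydrogen, and a double bond joins it to N3. N3 carries a methyl group and O5, and the drawing gives N3 a formal positive charge and O5 a formal negative charge. So you have a chain of three atoms, C7, N3 and O5, with the ethyl group on one end and the methyl group on the middle atom.

And the alkyne? A triple bond joins its two carbons. C8 is the terminal carbon and bears a hydrogen. C4 bears a methoxymethyl group, a methylene joined through an oxygen to a methyl group.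

Which bonds change? Two bonds form, C7-C4 and O5-C8: the nitrone carbon joins the alkyne carbon with the methoxymethyl group, and the nitrone oxygen joins the terminal carbon. C7-N3 drops to a single bond, and C4-C8 drops to a double bond. At the saddle point the reacting atoms form a ring of five atoms.

What is new in the product, `CC[C@@H:7]1[C:4](COC)=[CH:8][O:5][N:3]1C`? It has a five-membered ring with nitrogen and oxygen side by side and one carbon-carbon double bond. C7 now bears the ethyl group, a hydrogen, N3 and C4, and it is a stereocentre. C8 bears its hydrogen and O5. The product carries no formal charges.

Geometries from B3LYP-D3(BJ)/def2-SVP; on them electronic energies in the gas phase, barriers from the separated molecules. -1.3 kcal/mol: by so much this step's barrier moves from M06-2X/def2-TZVP, 13.7 kcal/mol, to ωB97M-V/def2-TZVP, 12.4 kcal/mol. Eight of ten of the 194 steps of its class computed alike show a move between -1.9 kcal/mol and -0.8 kcal/mol, with a median of -1.2 kcal/mol: this step lies inside that span. In eight of ten or more of these steps the class's median, added to the barrier at M06-2X/def2-TZVP, gave the barrier at ωB97M-V/def2-TZVP to within 0.7 kcal/mol: on a next step of the class computed alike allow for that much. Held against this step: the sum, 12.5 kcal/mol, lies 0.1 kcal/mol from the barrier at ωB97M-V/def2-TZVP, 12.4 kcal/mol: inside the allowance.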